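What sits on the reacting atoms in `CO/[CH:1]=[CH:5]/C#N.FC(F)(F)[C:3](=[O:6])[O:10][OH:9]>>CO[C@H:1]1[C@H:5](C#N)[O:9]1.FC(F)(F)[C:3]([OH:6])=[O:10]`? C1 and C5 share the carbon-carbon double bond. C1 carries the methoxy group through its oxygen, C5 carries the cyano group, and each of the two keeps one hydrogen.

And on the other partner? C3 carries the trifluoromethyl group and is double-bonded to O6. O10 links C3 to O9, and O9 holds H9.

Which bonds change? C1-O9 and C5-O9 form, and O9-O10 and O9-H9 break. H9-O6 forms. C1-C5 drops to a single bond, O10-C3 rises to a double bond and C3-O6 drops to a single bond. The first product holds a three-membered ring of two carbons and one oxygen.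

The step drawn here, read from left to right, is an epoxidation of an alkene by a peracid (the Prilezhaev reaction).

Where does the geometry come from? The saddle point and the minima on both sides were optimised at B3LYP-D3(BJ)/def2-SVP, in the gas phase. Every other level here is a single point on those geometries. How high is the barrier, and what does each other level do to that number? What follows is electronic energy at B3LYP-D3(BJ)/def2-SVP in the gas phase wherever nothing else is named, with each barrier counted from the separated molecules.

Take the shifts one level at a time. With only the basis set swapped, in electronic energy in the gas phase, the change from B3LYP-D3(BJ)/def2-SVP to B3LYP-D3(BJ)/6-31G(d)//B3LYP-D3(BJ)/def2-SVP moves the barrier, counted from the separated molecules, by 0.8 kcal/mol, which counts as about the same. With the basis set kept and the dispersion term left off, in electronic energy in the gas phase, the change from B3LYP-D3(BJ)/def2-SVP to B3LYP/def2-SVP//B3LYP-D3(BJ)/def2-SVP raises the barrier, counted from the separated molecules, by 4.0 kcal/mol. With that term left off and the basis set swapped as well, in electronic energy in the gas phase, the change from B3LYP-D3(BJ)/def2-SVP to B3LYP/6-31G(d)//B3LYP-D3(BJ)/def2-SVP raises the barrier, counted from the separated molecules, by 3.2 kcal/mol. Two levels remain, each with another functional and another basis set. For the first of them, in electronic energy in the gas phase, the change from B3LYP-D3(BJ)/def2-SVP to M06-2X/6-311+G(d,p)//B3LYP-D3(BJ)/def2-SVP raises the barrier, counted from the separated molecules, by 12.7 kcal/mol. For the second, in electronic energy in the gas phase, the change from B3LYP-D3(BJ)/def2-SVP to ωB97X-D/def2-TZVP//B3LYP-D3(BJ)/def2-SVP raises the barrier, counted from the separated molecules, by 12.1 kcal/mol.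

Where, then, does the barrier stand at each level? The starting point of all these shifts is a barrier in electronic energy above the separated molecules at B3LYP-D3(BJ)/def2-SVP in the gas phase that comes to 9.9 kcal/mol. In the same order of levels, the calculation next finds a barrier in electronic energy above the separated molecules at B3LYP-D3(BJ)/6-31G(d)//B3LYP-D3(BJ)/def2-SVP in the gas phase that comes to 9.1 kcal/mol. Then comes a barrier in electronic energy above the separated molecules at B3LYP/def2-SVP//B3LYP-D3(BJ)/def2-SVP in the gas phase that comes to 13.9 kcal/mol. After it stands a barrier in electronic energy above the separated molecules at B3LYP/6-31G(d)//B3LYP-D3(BJ)/def2-SVP in the gas phase that comes to 13.1 kcal/mol. The step then shows a barrier in electronic energy above the separated molecules at M06-2X/6-311+G(d,p)//B3LYP-D3(BJ)/def2-SVP in the gas phase that comes to 22.6 kcal/mol. The series closes with a barrier in electronic energy above the separated molecules at ωB97X-D/def2-TZVP//B3LYP-D3(BJ)/def2-SVP in the gas phase that comes to 22.0 kcal/mol.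

What separates the two sides of the reaction once all four molecules are relaxed and apart? The series opens with a reaction energy in electronic energy between the separate, relaxed molecules of the two sides at B3LYP-D3(BJ)/def2-SVP in the gas phase that comes to -43.7 kcal/mol. Next stands a reaction energy in electronic energy between the separate, relaxed molecules of the two sides at B3LYP-D3(BJ)/6-31G(d)//B3LYP-D3(BJ)/def2-SVP in the gas phase that comes to -41.6 kcal/mol. Then comes a reaction energy in electronic energy between the separate, relaxed molecules of the two sides at B3LYP/def2-SVP//B3LYP-D3(BJ)/def2-SVP in the gas phase that comes to -44.3 kcal/mol. After it the step has a reaction energy in electronic energy between the separate, relaxed molecules of the two sides at B3LYP/6-31G(d)//B3LYP-D3(BJ)/def2-SVP in the gas phase that comes to -42.2 kcal/mol. The fifth entry is a reaction energy in electronic energy between the separate, relaxed molecules of the two sides at M06-2X/6-311+G(d,p)//B3LYP-D3(BJ)/def2-SVP in the gas phase that comes to -51.5 kcal/mol. The sixth is a reaction energy in electronic energy between the separate, relaxed molecules of the two sides at ωB97X-D/def2-TZVP//B3LYP-D3(BJ)/def2-SVP in the gas phase that comes to -46.9 kcal/mol.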